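Bonds to make and break sit in the labels of `CCO[C@H:6](C)[CH2:8][N+:2](C)(C)[O-:7]>>CCO[C:6](C)=[CH2:8].C[N:2](C)[OH:7]`. As drawn, from left to right, this step is a Cope elimination. H6-O7 is the one bond that forms; H6-C6 and C8-N2 are the two that break. C6-C8, drawn single on the left, rises to a double bond on the right.

Left side: a single molecule, `CCO[C@H:6](C)[CH2:8][N+:2](C)(C)[O-:7]`, an amine oxide. N2 bears a formal positive charge and O7, bonded to it, a formal negative charge. O7 and H6 are four bonds apart in this molecule, along the chain through N2, C8 and C6. C6 is a stereocentre as drawn, with H6, an ethoxy oxygen, a methyl group and C8 as its four neighbours.

Right side: two molecules. One is the enol ether `[CH2:8]=[C:6](C)OCC`, where C6 has three neighbours and is no stereocentre, and C8 is a terminal methylene end. The other is dimethylhydroxylamine, `C[N:2](C)[OH:7]`, where H6 is the hydroxyl hydrogen on O7. N2 has four bonds on the left and three on the right. Both formal charges are gone on the product side: N2 and O7 are neutral as drawn.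

The class is one in which one molecule becomes two; both reaction energies are taken between the separate, relaxed molecules of the two sides, the reactant side's energy being taken off the product side's; the geometries, the harmonic frequencies and the energies all come from one level, B3LYP-D3(BJ)/def2-SVP in the gas phase. This step has an electronic reaction energy of 1.3 kcal/mol; with zero-point energy it stands at -2.9 kcal/mol: a correction of -4.2 kcal/mol. Zero-point energy is what vibrations hold even at absolute zero; two molecules made from one have fewer vibrations together than the one had. Taking every class together, over 8,144 computed steps in which one molecule becomes two, none larger than 24 non-hydrogen atoms, the middle one of the corrections is -3.8 kcal/mol; four in five stay between -5.0 kcal/mol and -2.4 kcal/mol; for any such step of a class not counted here: take 3.8 kcal/mol off its electronic reaction energy; margin 1.4 kcal/mol. Narrowed to this class (66 counted steps) the median correction is -4.0 kcal/mol and four in five fall between -4.3 kcal/mol and -3.6 kcal/mol; the step told here stands inside that range. For a further step of the class: take 4.0 kcal/mol off its electronic reaction energy to obtain the one with zero-point energy; margin 0.4 kcal/mol, as far as that range reaches from the median; it is the correction's spread that the margin measures: how accurate the reaction energy is at this level is another matter. The coarser rule, worked on this step, gives -2.5 kcal/mol where the calculation has -2.9 kcal/mol: 0.4 kcal/mol apart, inside the coarser rule's margin of 1.4 kcal/mol. The class's rule on this step: 1.3 kcal/mol less 4.0 kcal/mol gives -2.7 kcal/mol, 0.2 kcal/mol from the computed -2.9 kcal/mol, inside the class's margin of 0.4 kcal/mol; here the class's rule comes nearer.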